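`O=[C:3]([CH3:5])[N-:2][O:4][C:8](=O)c1cccc(C(F)(F)F)c1`

What can be read off before any energy is asked for? The reacting nitrogen N2 carries the negative charge as drawn and has two neighbours. One is the carbonyl carbon C3, which bears the methyl carbon C5. The other is the oxygen O4, which is bonded to the carbonyl carbon C8 of a benzoyl group with a trifluoromethyl group in the meta position of its ring. The reaction as drawn is `O=[C:3]([CH3:5])[N-:2][O:4][C:8](=O)c1cccc(C(F)(F)F)c1>>O=[C:3]=[N:2][CH3:5].O=[C:8](c1cccc(C(F)(F)F)c1)[O-:4]`.

As drawn, from left to right, this step is a Lossen rearrangement of an O-acyl hydroxamate anion to an isocyanate and a carboxylate ion.

What does the drawing demand of the bonds? C5-N2 forms, C5-C3 breaks and N2-O4 breaks, and C3-N2 rises to a double bond.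

How hard should that be, judged from the structures alone? The forecaster reasoned that the lone pair on N2 would push into N2-O4 (a mistake, as that lone pair pushes into C3-N2) and that the migrating group would help the leaving group depart. The forecaster argued that the trifluoromethyl group would stabilise the charge arriving on O4 and would lower the barrier. The forecaster judged the methyl group a poor migrator that would hold the barrier up. The forecaster reasoned that a weak nitrogen-oxygen bond would be traded for a strong carbon-nitrogen double bond. The charge should also move from nitrogen onto a delocalised carboxylate, and the step should run strongly downhill.

A height means nothing until its terms are fixed: the level is ωB97M-V/def2-TZVP//B3LYP-D3(BJ)/ma-def2-SVP (with p functions on hydrogen) in a conductor-like polarizable continuum model of water and the energies are given in electronic energy, unless something else is named; a barrier is counted from the reactant at its lowest located minimum; the geometries were optimised in that medium too. On those terms the calculation finds a barrier in electronic energy above the reactant at its lowest located minimum at ωB97M-V/def2-TZVP//B3LYP-D3(BJ)/ma-def2-SVP (with p functions on hydrogen) in a conductor-like polarizable continuum model of water that comes to 29.2 kcal/mol. The blind forecast of 20.0 kcal/mol for the barrier in electronic energy above the reactant at its lowest located minimum at ωB97M-V/def2-TZVP//B3LYP-D3(BJ)/ma-def2-SVP (with p functions on hydrogen) in a conductor-like polarizable continuum model of water was 9.2 kcal/mol too low.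

But is the bare electronic energy the barrier one wants? What happens once zero-point energy enters? Going from electronic energy to electronic energy with zero-point energy at B3LYP-D3(BJ)/ma-def2-SVP (with p functions on hydrogen) in a conductor-like polarizable continuum model of water lowers the barrier, counted from the reactant at its lowest located minimum, by 2.6 kcal/mol. The step then shows a barrier in electronic energy with zero-point energy above the reactant at its lowest located minimum at ωB97M-V/def2-TZVP//B3LYP-D3(BJ)/ma-def2-SVP (with p functions on hydrogen) in a conductor-like polarizable continuum model of water that comes to 26.6 kcal/mol.

The next quantity needs a definition. The enthalpy of activation is the heat content of the saddle point minus that of the reactant, with the thermal energy of motion and the pressure-volume term included. Going from electronic energy to enthalpy at B3LYP-D3(BJ)/ma-def2-SVP (with p functions on hydrogen) in a conductor-like polarizable continuum model of water lowers the barrier, counted from the reactant at its lowest located minimum, by 2.2 kcal/mol. The computed step has a barrier in enthalpy above the reactant at its lowest located minimum at ωB97M-V/def2-TZVP//B3LYP-D3(BJ)/ma-def2-SVP (with p functions on hydrogen) in a conductor-like polarizable continuum model of water that comes to 27.0 kcal/mol.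

What does the free energy do to the picture? Going from electronic energy to free energy (harmonic, 1 atm) at B3LYP-D3(BJ)/ma-def2-SVP (with p functions on hydrogen) in a conductor-like polarizable continuum model of water lowers the barrier, counted from the reactant at its lowest located minimum, by 2.9 kcal/mol. Taken harmonically, the step carries a barrier in free energy (harmonic, 1 atm) above the reactant at its lowest located minimum at ωB97M-V/def2-TZVP//B3LYP-D3(BJ)/ma-def2-SVP (with p functions on hydrogen) in a conductor-like polarizable continuum model of water that comes to 26.3 kcal/mol.

Does the handling of the low modes matter? With those modes treated after Grimme, the step carries a barrier in free energy (low modes after Grimme, 1 atm) above the reactant at its lowest located minimum at ωB97M-V/def2-TZVP//B3LYP-D3(BJ)/ma-def2-SVP (with p functions on hydrogen) in a conductor-like polarizable continuum model of water that comes to 26.3 kcal/mol.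

And the standard state? The harmonic treatment now brings a barrier in free energy (harmonic, 1 M) above the reactant at its lowest located minimum at ωB97M-V/def2-TZVP//B3LYP-D3(BJ)/ma-def2-SVP (with p functions on hydrogen) in a conductor-like polarizable continuum model of water that comes to 26.3 kcal/mol. The treatment after Grimme brings a barrier in free energy (low modes after Grimme, 1 M) above the reactant at its lowest located minimum at ωB97M-V/def2-TZVP//B3LYP-D3(BJ)/ma-def2-SVP (with p functions on hydrogen) in a conductor-like polarizable continuum model of water that comes to 26.3 kcal/mol.

Where does the step lead, and which ends are being compared? The computed path closes on a reaction energy of -35.1 kcal/mol in electronic energy between the minima at the two ends of the path at ωB97M-V/def2-TZVP//B3LYP-D3(BJ)/ma-def2-SVP (with p functions on hydrogen) in a conductor-like polarizable continuum model of water. The geometry method reports a reaction energy of -40.1 kcal/mol in electronic energy between the minima at the two ends of the path at B3LYP-D3(BJ)/ma-def2-SVP (with p functions on hydrogen) in a conductor-like polarizable continuum model of water. The calculation also holds a reaction energy of -27.7 kcal/mol in electronic energy between the separate, relaxed molecules of the two sides at ωB97M-V/def2-TZVP//B3LYP-D3(BJ)/ma-def2-SVP (with p functions on hydrogen) in a conductor-like polarizable continuum model of water. The blind forecast of -30.0 kcal/mol for the reaction energy in electronic energy between the separate, relaxed molecules of the two sides at ωB97M-V/def2-TZVP//B3LYP-D3(BJ)/ma-def2-SVP (with p functions on hydrogen) in a conductor-like polarizable continuum model of water was 2.3 kcal/mol too low.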